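A: When someone quotes "the barrier" for this ring closure, which number do they mean?

B: Take the bonds that have to change, labelled in `CC(C)(C)[C:7](=[O:4])[N-:1][N+:5]#[C:6]c1cccc(C#N)c1>>CC(C)(C)[c:7]1[o:4][c:6](-c2cccc(C#N)c2)[n:5][n:1]1`. C6-O4 forms, and no bond breaks. C7-O4 drops to a single bond, and N1-C7 rises to a double bond. C6-N5 is drawn triple on the left and stands as a ring bond on the right. The product has a five-membered ring. The step drawn here, read from left to right, is a ring closure of an N-acyl nitrile imine to a 1,3,4-oxadiazole.

This step passes over one saddle point, and its height can be quoted in several ways. What kind of energy is meant? From which starting point is it counted? How far does the number move from one choice to the next?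

Let us fix a convention: here the level is ωB97M-V/def2-TZVP//B3LYP-D3(BJ)/def2-SVP in the gas phase, energies are told in electronic energy and a barrier is measured from the reactant at its lowest located minimum, save where something else is named. Begin with the bare electronic energy, where the calculation finds a barrier of 4.6 kcal/mol above the reactant at its lowest located minimum, in electronic energy at ωB97M-V/def2-TZVP//B3LYP-D3(BJ)/def2-SVP in the gas phase. Next on the ladder stands a barrier of 4.3 kcal/mol above the reactant at its lowest located minimum, in electronic energy with zero-point energy at ωB97M-V/def2-TZVP//B3LYP-D3(BJ)/def2-SVP in the gas phase.

The enthalpy of activation is the enthalpy of the saddle point minus that of the reactant, each being the electronic energy plus zero-point and thermal energy. For this quantity the computed value is a barrier of 3.7 kcal/mol above the reactant at its lowest located minimum, in enthalpy at ωB97M-V/def2-TZVP//B3LYP-D3(BJ)/def2-SVP in the gas phase.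

Free energy is the next kind, and the harmonic treatment yields a barrier of 5.4 kcal/mol above the reactant at its lowest located minimum, in free energy (harmonic, 1 atm) at ωB97M-V/def2-TZVP//B3LYP-D3(BJ)/def2-SVP in the gas phase. Handling the low modes after Grimme brings a barrier of 5.0 kcal/mol above the reactant at its lowest located minimum, in free energy (low modes after Grimme, 1 atm) at ωB97M-V/def2-TZVP//B3LYP-D3(BJ)/def2-SVP in the gas phase.

Now the standard state. The harmonic treatment comes to a barrier of 5.4 kcal/mol above the reactant at its lowest located minimum, in free energy (harmonic, 1 M) at ωB97M-V/def2-TZVP//B3LYP-D3(BJ)/def2-SVP in the gas phase. The treatment after Grimme comes to a barrier of 5.0 kcal/mol above the reactant at its lowest located minimum, in free energy (low modes after Grimme, 1 M) at ωB97M-V/def2-TZVP//B3LYP-D3(BJ)/def2-SVP in the gas phase.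

And the starting point? So far the count has begun at the reactant at its lowest located minimum. The minimum at the reactant end of the path is a starting point of its own, and from it the computed climb is a barrier of 4.6 kcal/mol above the minimum at the reactant end of the path, in electronic energy at ωB97M-V/def2-TZVP//B3LYP-D3(BJ)/def2-SVP in the gas phase.

Where does the step lead? The step has a reaction energy that comes to -43.7 kcal/mol between the minima at the two ends of the path, in electronic energy at ωB97M-V/def2-TZVP//B3LYP-D3(BJ)/def2-SVP in the gas phase. The same path has a reaction energy that comes to -33.6 kcal/mol between the minima at the two ends of the path, in electronic energy at B3LYP-D3(BJ)/def2-SVP in the gas phase.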